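`[CH:2]#[N+:4][CH2-:7].CC(C)(C)[C:3]#[CH:6]>>CC(C)(C)[C:3]1=[CH:6][CH2:7][N:4]=[CH:2]1`

`[CH:2]#[N+:4][CH2-:7].COC[C:3]#[CH:6]>>COC[C:3]1=[CH:6][CH2:7][N:4]=[CH:2]1`

As drawn, from left to right, either reaction is a 1,3-dipolar cycloaddition of a nitrile ylide to an alkyne.

One group separates the two reactions: the substituent on C3 of the alkyne is a tert-butyl group in the tert-butyl member and a methoxymethyl group in the methoxymethyl member. Both members share the same nitrile ylide, in which C2, bearing one hydrogen, is triple-bonded as drawn to the positively charged N4, and N4 is bonded to the negatively charged methylene carbon C7. Both alkynes are terminal: C3 carries the group and C6 carries one hydrogen. In both reactions two bonds form, C2-C3 and C7-C6, and no bond breaks, while C3-C6 drops from a triple to a double bond. The changed group stands directly on C3, an atom of the new bond C2-C3. Each product is a neutral five-membered ring of C2, C3, C6, C7 and N4, with a carbon-nitrogen double bond at N4 and a methylene group at C7, and it keeps its tert-butyl or methoxymethyl group on C3.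

Each structure is the one optimised at B3LYP-D3(BJ)/def2-SVP, whatever the level of its energy; two barriers that lie 1.0 kcal/mol or less apart count as too close to call; electronic energy and the gas phase apply to every barrier here; for either member a barrier is the height above the separated molecules.

The tert-butyl member's barrier stands at 7.2 kcal/mol and the methoxymethyl member's at 4.7 kcal/mol at B3LYP-D3(BJ)/def2-SVP; between the two lies a gap of 2.5 kcal/mol, the methoxymethyl member being the lower.

The barriers at B3LYP-D3(BJ)/def2-TZVP are 8.8 kcal/mol for the tert-butyl member and 6.0 kcal/mol for the methoxymethyl member: the methoxymethyl member has the lower barrier, by 2.8 kcal/mol.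

The change from B3LYP-D3(BJ)/def2-SVP to B3LYP-D3(BJ)/def2-TZVP moves the tert-butyl member's barrier by +1.6 kcal/mol and the methoxymethyl member's by +1.3 kcal/mol; with its sign, as the methoxymethyl member's barrier less the tert-butyl member's, the gap reads -2.5 kcal/mol and then -2.8 kcal/mol: a move of 0.3 kcal/mol.

Across 242 counted pairs of 245 reactions in this class, a single barrier moves by a median of 1.6 kcal/mol, the gap of a pair by a median of 0.2 kcal/mol, signs left aside; eight of ten gaps stay within 0.6 kcal/mol; 167 of the pairs have a gap that is called at B3LYP-D3(BJ)/def2-SVP: at B3LYP-D3(BJ)/def2-TZVP the order is kept in 149 of these, turned round in none and too close to call in 18; this pair is among those counted.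

Should a further pair of this class come up, what the gap is at B3LYP-D3(BJ)/def2-SVP serves as the estimate at B3LYP-D3(BJ)/def2-TZVP, and eight of ten stay within 0.6 kcal/mol of that; against a gap's 0.2 kcal/mol, a barrier's own median move is 1.6 kcal/mol: twice as much or more; these numbers are on the change of level alone, not on how true either level is.

The gap of this pair moves by 0.3 kcal/mol, which lies within the 0.6 kcal/mol that covers eight cases of ten; the methoxymethyl member has the lower barrier at B3LYP-D3(BJ)/def2-SVP and at B3LYP-D3(BJ)/def2-TZVP alike: the order holds.

How often such an estimate holds was counted on some computed cases of the class; for further cases it may hold less often.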